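I start with what is drawn. The reactant is `C=[C:4]([NH2:3])[N:7](C)[N:9]=O`. C4 is the inner carbon of a terminal double bond. It carries two nitrogens. One is N3, a plain amino group. The other is N7, which bears a methyl group and the nitroso group, attached through N9. N9 in turn holds the oxygen.

Now the products: `C=[C:4]=[N:7]C` and `O=[N:9][NH2:3]`. I compare the two sides bond by bond. N3-N9 forms. C4-N3 breaks. N7-N9 breaks. N7-C4 rises to a double bond, and C4 ends up as the middle atom of a cumulated chain. The nitroso group moves from one nitrogen to the other, and the amino nitrogen leaves the carbon with it. The reacting atoms N3, C4, N7 and N9 form a ring of four atoms at the transition state.

What would one expect from the structures alone? The forecaster reasoned that the lone pair on N3 should attack the nitroso nitrogen, so that the N3-N9 contact would develop at the outset. It thought that C4-N3 would be the strongest bond involved, so that it should break at the end. That sequence would give a path in two stages. The transition state was expected to be late. A four-atom ring and the loss of conjugation should make the barrier costly, and the forecaster thought that the weakness of N7-N9 would offset part of that cost.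

Now I walk the path. Conventions come before any number: charges are IAO charges and bond orders are Wiberg bond orders in the IAO basis. For the energies, energies are given in electronic energy at B3LYP-D3(BJ)/def2-SVP in the gas phase, unless something else is named, and a barrier is counted from the minimum at the reactant end of the path.

I stop in the middle of the stretch. What I want to see there is how the three bonds of the ring stand against each other: at 50% of the stretch of the path in which the bonds change the electronic energy at B3LYP-D3(BJ)/def2-SVP in the gas phase is 53.9 kcal/mol above the minimum at the reactant end of the path, with N3-N9 at 1.95 Å (bond order 0.40), C4-N3 at 1.45 Å (0.97), N7-N9 at 2.10 Å (0.52).

That raises the question of sequence. Which bond moves at the start? Along the path N7-N9 changes before N3-N9. So the forecast that the N3-N9 contact would develop at the outset does not hold. The other breaking bond gets the same question, and along the path N7-N9 changes before C4-N3. Regarding the remaining pair, the blind forecast that N3-N9 would change before C4-N3 along the path has the numbers leaning its way: in the middle of the stretch they put N3-N9 ahead, though not by enough on every measure for a firm call.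

How is the path shaped overall? The forecast that the path would run in two stages does not hold: the path runs in one stage.

Next I look for the top. Where does it lie? The transition state comes at 73% of the stretch of the path in which the bonds change. On the position, the blind forecast that the transition state would be late holds: judged by how far the bond changes have come, the transition state is late.

How high is it? The path's own top corresponds to a 74.3 kcal/mol barrier in electronic energy above the minimum at the reactant end of the path at B3LYP-D3(BJ)/def2-SVP in the gas phase. A second treatment on the same geometries returns a 77.5 kcal/mol barrier in electronic energy above the minimum at the reactant end of the path at ωB97M-V/def2-TZVP//B3LYP-D3(BJ)/def2-SVP in the gas phase. As to the height, the blind forecast of 44.0 kcal/mol for the barrier in electronic energy above the minimum at the reactant end of the path at B3LYP-D3(BJ)/def2-SVP in the gas phase was 30.3 kcal/mol too low.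

One stop remains, near the product end. There I check whether the two fragments have come apart and what the new nitrogen-nitrogen bond looks like: at 98% of the stretch of the path in which the bonds change the electronic energy at B3LYP-D3(BJ)/def2-SVP in the gas phase is 49.1 kcal/mol above the minimum at the reactant end of the path, with N3-N9 at 1.40 Å (bond order 1.17), C4-N3 at 2.39 Å (0.03), N7-N9 at 2.45 Å (0.03).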